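Bromo member: `O=c1o[cH:2][cH:6][cH:5][c:8]1C(F)(F)F.C[C:4]#[C:1]Br>>C[C:4]1=[C:1](Br)[C@@H:2]2OC(=O)[C@@:8]1(C(F)(F)F)[CH:5]=[CH:6]2`

Methoxy member: `O=c1o[cH:2][cH:6][cH:5][c:8]1C(F)(F)F.CO[C:1]#[C:4]C>>CO[C:1]1=[C:4](C)[C@:8]2(C(F)(F)F)C(=O)O[C@H:2]1[CH:6]=[CH:5]2`

Read from left to right, both reactions drawn here are of one class: each is a Diels-Alder reaction of a 2-pyrone with an alkyne.

One change separates the two structures: the group on C1 of the alkyne is a bromine atom in the bromo member and a methoxy group, bound through its oxygen, in the methoxy member. Everything else in the two starting pairs is the same. The pyrone is a six-membered ring holding a ring oxygen and a carbonyl carbon next to it. C8 stands on the other side of that carbonyl and carries a trifluoromethyl group; C5, C6 and C2 each carry a hydrogen, and C2 is bonded to the ring oxygen. The alkyne has its triple bond at C4-C1 and a methyl group on C4.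

In both members, two bonds form: C8-C4 and C2-C1. No bond is drawn as breaking. C8-C5 and C6-C2 each drop to a single bond, C5-C6 rises to a double bond, and C4-C1 is a double bond in the products. The changed group sits directly on C1, an atom that gains a bond, the new one to C2. C4, with its methyl group, is the alkyne carbon that bonds to C8.

Each product is a bridged bicyclic lactone with C2 and C8 as bridgeheads, joined by three two-atom bridges: C5-C6, C4-C1, and the ring oxygen with the carbonyl carbon. C1 keeps its bromine or methoxy group on the double bond, and C8 keeps the trifluoromethyl group.

The energies in both media rest on the geometries optimised in the gas phase; the kind of energy and the level stay the same throughout: electronic energy, at B3LYP-D3(BJ)/def2-SVP; both members' barriers are counted from the separated molecules; no lower barrier is named where the two lie within 1.0 kcal/mol.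

The barriers in the gas phase are 18.3 kcal/mol for the bromo member and 15.8 kcal/mol for the methoxy member, a gap of 2.5 kcal/mol with the methoxy member as the lower.

In a conductor-like polarizable continuum model of toluene one finds a barrier of 19.3 kcal/mol for the bromo member and of 16.9 kcal/mol for the methoxy member; the gap is 2.4 kcal/mol, and the lower barrier is the methoxy member's.

The change from the gas phase to the conductor-like model of toluene moves the bromo member's barrier by +1.0 kcal/mol and the methoxy member's by +1.1 kcal/mol; the gap, the methoxy member's barrier less the bromo member's, goes from -2.5 kcal/mol to -2.4 kcal/mol: a move of 0.1 kcal/mol.

Across 533 counted pairs of 315 reactions in this class, a barrier's move has a median size of 0.7 kcal/mol, a gap's move one of 0.2 kcal/mol, and eight of ten gaps move by no more than 0.5 kcal/mol; the order that is called in the gas phase, in 344 pairs, stands in the conductor-like model of toluene in 320, is turned round in none and is too close to call in 24; this pair is one of those counted.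

If a further pair of this class is in question, the gap in the conductor-like model of toluene is usually found within 0.5 kcal/mol of the gap in the gas phase; a single barrier is another matter: its median move, 0.7 kcal/mol, is at least twice the gap's, 0.2 kcal/mol; the 0.5 kcal/mol comes from the spread of the gaps' moves and holds nothing of the error of the continuum model.

Here the gap moves by 0.1 kcal/mol and so lies within the 0.5 kcal/mol that eight of ten keep; the order of the two holds, with the methoxy member the lower in the gas phase as in the conductor-like model of toluene.

How often such an estimate holds was counted on some computed cases of the class; for further cases it may hold less often.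

Outside that comparison, on the same geometries, the more reliable ωB97M-V/def2-TZVP gives gas-phase barriers of 23.9 kcal/mol for the bromo member and 23.6 kcal/mol for the methoxy member. By those values the two barriers are too close to rank. In toluene, by the same solvent shifts as above, they become 24.9 kcal/mol for the bromo member and 24.7 kcal/mol for the methoxy member, so there the two barriers are too close to rank.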